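`C1CC[CH:1]=[N+:2]([O-:9])C1.CC[C:8]#[C:5]C`

Five atoms make up the ring in which the bonds change: C1, N2, O9, C5 and C8. I want them in front of me as drawn. I write the reaction out in full: `C1CC[CH:1]=[N+:2]([O-:9])C1.CC[C:8]#[C:5]C>>CC[C:8]1=[C:5](C)[O:9][N:2]2CCCC[C@@H:1]21`. As drawn, from left to right, this step is a 1,3-dipolar cycloaddition of a nitrone to an alkyne.

Now I read the left side. The nitrone `C1CC[CH:1]=[N+:2]([O-:9])C1` is a six-membered ring. C1 carries one hydrogen and is double-bonded to N2. N2 carries a formal positive charge and O9 a formal negative charge. The alkyne `CC[C:8]#[C:5]C` has its triple bond between C8 and C5. An ethyl group stands on C8, a methyl group on C5.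

Now the right side. C1 is bonded to C8. O9 is bonded to C5. Two bonds form, then: C1-C8 and O9-C5. C1 and O9 come from the nitrone, C8 and C5 from the alkyne. N2 stands between C1 and O9 in both structures. The new bonds close a five-membered ring, fused to the six-membered ring at C1 and N2. C1-N2 drops to a single bond. C8-C5 drops to a double bond. N2 and O9 carry no formal charge on the right. C1 keeps its hydrogen.

That is the structures done. Now the terms I work in. Here the level is B3LYP-D3(BJ)/def2-SVP in the gas phase, energies are told in electronic energy and a barrier is measured from the complex of the two partners, save where something else is named. By bond order is meant the Wiberg bond order in the IAO basis, by charge the IAO charge.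

I walk the path from the reactant end. I fix on C1 with C8 and on O9 with C5. 27% into the stretch of the path in which the bonds change, the electronic energy at B3LYP-D3(BJ)/def2-SVP in the gas phase stands at 13.0 kcal/mol above the complex of the two partners; C1-C8 is 2.43 Å long (bond order 0.15), O9-C5 is 2.32 Å long (0.14).

Where does the transition state lie? The transition state is reached at 44% of the stretch of the path in which the bonds change.

How high does it stand? The calculation gives a barrier of 15.3 kcal/mol in electronic energy above the complex of the two partners at B3LYP-D3(BJ)/def2-SVP in the gas phase. Beside it stands a barrier of 18.3 kcal/mol in electronic energy above the complex of the two partners at ωB97M-V/def2-TZVP//B3LYP-D3(BJ)/def2-SVP in the gas phase.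

How far have the two forming bonds come at that point? The two forming bonds have made 31% of their change in bond order at the transition state, on average: by that measure (under 40% early, over 60% late) it is early; where it lies on the way, in per cent of the stretch, is another measure.

The path has a single stage.

On the other side of the saddle point I return to the same two pairs of atoms, C1 with C8 and O9 with C5. 98% into the stretch of the path in which the bonds change, the electronic energy at B3LYP-D3(BJ)/def2-SVP in the gas phase stands at 24.5 kcal/mol below the complex of the two partners; C1-C8 is 1.62 Å long (bond order 0.92), O9-C5 is 1.49 Å long (0.93).

From the point at 98% of that stretch the energy has 12.5 kcal/mol yet to fall to the minimum at the product end of the path. The step has a -37.0 kcal/mol reaction energy in electronic energy between the minima at the two ends of the path at B3LYP-D3(BJ)/def2-SVP in the gas phase.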